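Seen as drawn, the step is `C=[C:8](O)[C:5](=[O:1])[C:7](=C)C>>[O+:1]#[C-:5].C=[C:8](O)[C:7](=C)C`. The forecaster thought of a cheletropic extrusion of carbon monoxide. It reasoned that the lone pair left on C5 would make that departure possible.

What can the drawing itself fix? C5 carries O1 and is bonded to both C7 and C8. C7 bears a methyl group and a methylene end, and C8 bears a hydroxy group and a methylene end. Two bonds break, C5-C7 and C5-C8, and one forms, C8-C7. What remains is carbon monoxide and a diene. The drawing gives the atoms and their connections, and it gives no height and no distance.

Those had to be reasoned out. The forecaster pictured C7 and C8 swinging together before either bond to C5 was gone. The ketone angle at C5 would have to close for that. It reasoned that the whole reorganisation would pass through one constrained three-membered arrangement. It argued that the price should be that of breaking a carbon-carbon bond and only partly repaid by the forming bond. The forecaster expected C5-C7 at the transition state to be clearly broken in character but still interacting. It pictured C8-C7 as a bond about midway to formation. The forecaster judged that making and breaking would both stand near the middle and that the angle change at the carbonyl would be only partly done. It concluded that the transition state should stand centrally on the path.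

Each of these claims needs a number before it can be weighed. What has to be known at the outset is the height of the climb, and a height means nothing until its terms are stated. What follows is electronic energy at B3LYP-D3(BJ)/def2-SVP in the gas phase wherever nothing else is named, with each barrier counted from the minimum at the reactant end of the path. The calculation gives a 90.3 kcal/mol barrier in electronic energy above the minimum at the reactant end of the path at B3LYP-D3(BJ)/def2-SVP in the gas phase. The blind forecast of 63.0 kcal/mol for the barrier in electronic energy above the minimum at the reactant end of the path at B3LYP-D3(BJ)/def2-SVP in the gas phase lies 27.3 kcal/mol under the calculated value. And what of the two ends of the path? Next comes a reaction energy of 6.3 kcal/mol in electronic energy between the minima at the two ends of the path at B3LYP-D3(BJ)/def2-SVP in the gas phase.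

The geometry is the next thing to ask for. How far apart are C5 and C7 at the top of the climb? The path opens with C5-C7 at 1.51 Å at the reactant end of the path and reaches C5-C7 at 1.93 Å at the transition state. The forecast of 2.05 Å for C5-C7 is 0.12 Å longer than the calculated value and counts as a hit. What of the forming bond, C8-C7? The path closes with C8-C7 at 1.49 Å at the product end of the path, and the saddle point between the ends has C8-C7 at 1.97 Å at the transition state. On this distance, the forecast of 1.98 Å for C8-C7 is 0.01 Å longer than the calculated value and counts as a hit. That leaves C5-C8, the second bond that has to break. The computed structures give C5-C8 at 1.51 Å at the reactant end of the path and C5-C8 at 1.39 Å at the transition state.

A distance is one gauge, and a sceptic wants a second one: how much bond is present at the saddle point? Charges are IAO charges and bond orders are Wiberg bond orders in the IAO basis. The calculation finds C8-C7 with a bond order of 0.42 at the transition state, C5-C8 with a bond order of 1.12 and C5-C7 with a bond order of 0.40. Beside them stands C5-O1 with a bond order of 1.96.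

Has charge moved among the three carbons? At C5 the pair of values is C5 with a charge of 0.34 e at the reactant end of the path and C5 with a charge of 0.37 e at the transition state. The pair for C8 is C8 with a charge of 0.16 e at the reactant end of the path and C8 with a charge of 0.25 e at the transition state. The pair for C7 is C7 with a charge of -0.03 e at the reactant end of the path and C7 with a charge of -0.01 e at the transition state.

The last thing to establish is how far each bond has come. C8-C7 stands at 41% of its change in bond order, and C5-C7 stands at 60% of its change in bond order. C5-C8 stands at -14% of its change in bond order. As for the sequence, along the path C5-C7 changes before C5-C8, and along the path C5-C8 lags behind C8-C7. The three forming and breaking bonds have made 29% of their change in bond order on average at the transition state. The path runs in one stage. Where, then, does the transition state stand? The blind forecast that the transition state would be central does not hold: the transition state is early. For steps of this kind the more reliable ωB97M-V/def2-TZVP puts the reaction energy about 7 kcal/mol lower than B3LYP-D3(BJ)/def2-SVP does, which would make it about -1 kcal/mol for this step.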